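`COB(OC)[C:3]1=[CH:6][C@@:1]2(C)[N:4]=[N:5][C@@H:7]1[N:9]=[N:10]2`

Start at the bridgeheads of the bicycle: C1 carries a methyl group and C7 carries a hydrogen. The dimethoxyboryl group sits on C3, the alkene carbon next to C7, and the other alkene carbon, C6, next to C1, carries a hydrogen. The step as drawn is `COB(OC)[C:3]1=[CH:6][C@@:1]2(C)[N:4]=[N:5][C@@H:7]1[N:9]=[N:10]2>>COB(OC)[c:3]1[cH:7][n:5][n:4][c:1](C)[cH:6]1.[N:9]#[N:10]`. As drawn, from left to right, this step is a retro-Diels-Alder loss of dinitrogen from the bicyclic adduct of an azine and an alkyne.

On the left stands one molecule, `COB(OC)[C:3]1=[CH:6][C@:1]2(C)[N:10]=[N:9][C@H:7]1[N:5]=[N:4]2`. It is a cage in which three bridges of two atoms each join C1 and C7: the alkene carbons C3 and C6, the nitrogens N4 and N5, and the nitrogens N9 and N10. On the right stand two molecules. One is `COB(OC)[c:3]1[cH:7][n:5][n:4][c:1](C)[cH:6]1`, a pyridazine ring of six atoms, C1, C6, C3, C7, N5 and N4. The other is `[N:9]#[N:10]`, dinitrogen, made of N9 and N10.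

Two bonds break, C1-N10 and N9-C7. No pair of atoms is joined on the right that was apart on the left. N10-N9, a double bond in the cage, is the triple bond of dinitrogen. Drawn with alternating bonds, the new ring has C1-N4 rising to a double bond and C7-N5 rising to a double bond, while N5-N4 drops to a single bond. C1 and C7 are drawn as stereocentres on the left, and the ring on the right has none.

For both reaction energies the reactant side's energy is taken off the product side's: a difference between the separate, relaxed molecules of the two sides; the geometries, the harmonic frequencies and the energies all come from one level, B3LYP-D3(BJ)/def2-SVP in the gas phase; throughout this class one molecule becomes two; each species counts as an ideal gas at 1 atm, 298.15 K. This step has an electronic reaction energy of -55.6 kcal/mol; in free energy it stands at -69.4 kcal/mol: a correction of -13.8 kcal/mol. The entropy term alone comes to -12.9 kcal/mol: two molecules move and turn freely where one did, and what was vibration is now free motion; the remaining -0.9 kcal/mol of the correction comes from zero-point energy and thermal enthalpy. Class aside, over 8,144 computed steps in which one molecule becomes two, none larger than 24 non-hydrogen atoms, the corrections have their median at -15.1 kcal/mol; -17.1 kcal/mol to -13.3 kcal/mol holds four in five; where no class is known, take 15.1 kcal/mol off the electronic reaction energy and keep a margin of 2.0 kcal/mol. That margin comes from the steps counted, most of which lose a small molecule, and does not hold for every class: many steps that split a molecule take off about 18 kcal/mol. In this one class 44 steps are counted: median correction -13.4 kcal/mol, four fifths of them between -14.2 kcal/mol and -13.1 kcal/mol; this step lies inside that range. To estimate the reaction energy in free energy of a further step of this class, take 13.4 kcal/mol off its electronic reaction energy and allow 0.8 kcal/mol, that range's farthest reach from its median; a margin here is on the correction alone, not on the reaction energy's own accuracy. On this step, by the count of molecules alone, -55.6 kcal/mol less 15.1 kcal/mol gives -70.7 kcal/mol, 1.3 kcal/mol from the computed -69.4 kcal/mol: inside the count's margin of 2.0 kcal/mol. The class's rule on this step: -55.6 kcal/mol less 13.4 kcal/mol gives -69.0 kcal/mol, 0.4 kcal/mol from the computed -69.4 kcal/mol, inside the class's margin of 0.8 kcal/mol; on this step the class's rule is the closer of the two.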